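In `CCC[C:8](=[CH2:6])[N-:7][N+:3]#[C:2]C>>CCC[C:8]1=[N:7][N:3]=[C:2](C)[CH2:6]1`, a propyl group sits on C8 and a methyl group sits on C2. C6 carries no group, only two hydrogens, and it is the methylene end of a double bond to C8. C8 is also bonded to N7, which bears a formal negative charge. N7 is bonded to N3, which bears a formal positive charge, and N3 is joined to C2 by a triple bond. The reactant is an open chain that runs from C6 through C8, N7 and N3 to C2, with the propyl group as a branch on C8. In the reaction, C2-C6 forms between the two ends of this chain. In the same step, C8-C6 drops to a single bond, N7-C8 rises to a double bond, and C2-N3 goes from a triple to a double bond. The product is a neutral molecule with a five-membered ring. C6 is now a methylene in that ring, bonded to both C2 and C8.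

For this reaction's class there is a card (a summary in numbers, counted over reactions of one class), made from 36 reactions that we computed ourselves; as drawn, each is a 1,5-electrocyclisation of an N-vinyl nitrile imine; these reactions all start from an N-vinyl nitrile imine with methyl on the nitrile carbon and a group on the vinyl carbon that bears nitrogen. All energies here are electronic, at ωB97M-V/def2-TZVP//B3LYP-D3(BJ)/def2-SVP in the gas phase, and a barrier is measured from the minimum at the reactant end of the path. The card's barriers: median 14.4 kcal/mol; eight in ten from 12.4 kcal/mol to 15.4 kcal/mol. As an estimate for a member left out, the median of the others has a mean absolute error of 0.9 kcal/mol; for 86% of the members it lies within two kcal/mol. The estimate for this reaction is 14.3 kcal/mol: the median of the members beside it. 14.4 kcal/mol is the barrier from this reaction's own calculation. Of the card's barriers eight in ten fill a range, and this one lies inside it. At 0.1 kcal/mol too low, the estimate's miss is smaller than the card's mean error of 0.9 kcal/mol. At the saddle point, C2-C6: between 2.40 Å and 2.48 Å in eight of ten of the card's reactions, 2.42 Å by the card's estimate, 2.40 Å in the calculation.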